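`Br[C:3]#[N+:1][O-:9].C/[N:7]=[CH:4]/CC(F)(F)F`

Both reactions use the same partner, `C/[N:7]=[CH:4]/CC(F)(F)F`, with a methyl group on N7 and, on C4, a methylene carrying a trifluoromethyl group. N7 and C4 are joined by a double bond in that partner. The other molecule brings a chain of three atoms, C3, N1 and O9, with a positive charge drawn on N1 and a negative one on O9. In both reactions two bonds form, C3-N7 and O9-C4, and they close a five-membered ring of C3, N1, O9, C4 and N7. N7-C4 drops to a single bond, and C3-N1 drops from a triple to a double bond.

For the bromo member the drawing is `Br[C:3]#[N+:1][O-:9].C/[N:7]=[CH:4]/CC(F)(F)F>>C[N:7]1[C:3](Br)=[N:1][O:9][C@@H:4]1CC(F)(F)F`, and for the hydrogen member it is `[CH:3]#[N+:1][O-:9].C/[N:7]=[CH:4]/CC(F)(F)F>>C[N:7]1[CH:3]=[N:1][O:9][C@@H:4]1CC(F)(F)F`.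

The one thing that differs sits on C3: bromine in `[O-:9][N+:1]#[C:3]Br`, hydrogen in `[CH:3]#[N+:1][O-:9]`. C3 is an atom that takes on a new bond in this step, and the group on it stays there in the finished ring. Anyone planning with these two molecules has a short list of questions about that swap. What happens to the barrier when bromine replaces hydrogen on C3? How long is C3-N7 at each transition state? What happens at O9-C4, the other new bond? And where does each step end?

Barrier first. Barriers are counted from the separated molecules; unless something else is named they are given in electronic energy, in the gas phase, at ωB97M-V/def2-TZVP//B3LYP-D3(BJ)/def2-SVP. In the calculation, going from the hydrogen member to the bromo member lowers the barrier in electronic energy above the separated molecules at ωB97M-V/def2-TZVP//B3LYP-D3(BJ)/def2-SVP in the gas phase by 4.0 kcal/mol, from 13.1 kcal/mol to 9.1 kcal/mol.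

Now to the two transition states, where the five reacting atoms form a ring. A note on terms before reading them: charges are IAO charges and bond orders are Wiberg bond orders in the IAO basis, at B3LYP-D3(BJ)/def2-SVP. How far has each one travelled from the starting molecules? The transition state is early in both members.

The group stands on C3. The bond to ask about next is C3-N7. In the optimised structures, C3-N7 at the transition state of the hydrogen member, 2.00 Å, is shorter than that bond at the transition state of the bromo member, 2.05 Å.

Then comes O9-C4, the bond between the oxygen of one molecule and C4 of the other. What about that distance, and the charges on the reacting atoms? The two members are about the same in the O9-C4 distance, the charge on C3, the charge on O9, the charge on N7 and the charge on C4, all at the transition state.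

Where does each step end? Once the ring is closed, the reaction energy in electronic energy between the separate, relaxed molecules of the two sides at ωB97M-V/def2-TZVP//B3LYP-D3(BJ)/def2-SVP in the gas phase for the bromo member, -51.7 kcal/mol, is lower than that for the hydrogen member, -44.5 kcal/mol.

Back to the two barriers for a last look: the barrier in electronic energy above the separated molecules at B3LYP-D3(BJ)/def2-SVP in the gas phase for the hydrogen member, 9.0 kcal/mol, is higher than that for the bromo member, 4.6 kcal/mol.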